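In `CCOC(=O)[C:6]1=[C:2](C)[CH2:3][N:7]=[N:8][CH2:4]1>>CCOC(=O)[C:6]([C:2](C)=[CH2:3])=[CH2:4].[N:7]#[N:8]`, the bonds that have to be broken are C3-N7 and C4-N8, and the bonds that have to be made are extra bonds between atoms already joined. As drawn, from left to right, this step is a retro-Diels-Alder loss of dinitrogen from a 3,6-dihydropyridazine to a diene. The reactant `CCOC(=O)[C:6]1=[C:2](C)[CH2:3][N:7]=[N:8][CH2:4]1` is a single six-membered ring with two neighbouring nitrogens joined by a double bond, a methylene carbon on each side of that pair, and a carbon-carbon double bond on the opposite side of the ring. N7 is attached to the methylene carbon C3, and N8 to the methylene carbon C4. C3 is attached to C2, which carries a methyl group. C4 is attached to C6, which carries the ethyl ester group. C2 and C6 are the two ends of the carbon-carbon double bond of the ring. The product side holds two molecules. One is the open-chain diene `[CH2:3]=[C:2](C)[C:6](=[CH2:4])C(=O)OCC`, whose four-carbon chain runs C3, C2, C6, C4, with C3 and C4 as its methylene ends. The other is dinitrogen, `[N:7]#[N:8]`, made up of N7 and N8. C3-C2 and C6-C4 each rise to a double bond. C2-C6 drops to a single bond. N8-N7 rises to a triple bond. The two levels differ in how the energy is computed, not in the structures: the geometries are those of B3LYP-D3(BJ)/def2-SVP; all energies are electronic energies in the gas phase; a reaction energy is the difference between the separate, relaxed molecules of the two sides. This step's reaction energy reads -29.6 kcal/mol at B3LYP/def2-SVP and -25.8 kcal/mol at B3LYP-D3(BJ)/def2-SVP; that is a shift of +3.8 kcal/mol. Within the class, over 345 counted steps, the median shift is +3.9 kcal/mol and eight of ten fall between +3.3 kcal/mol and +5.6 kcal/mol; among those counted, this step lies inside that span. On a further step of the class, the class's rule gives that step's reaction energy at B3LYP-D3(BJ)/def2-SVP as the one at B3LYP/def2-SVP plus 3.9 kcal/mol, give or take 1.7 kcal/mol, that span's farthest reach from its median; it is the shift's spread that the margin measures: how near either level comes to the true value is another matter. On this step: -29.6 kcal/mol plus 3.9 kcal/mol gives -25.7 kcal/mol; the value computed at B3LYP-D3(BJ)/def2-SVP is -25.8 kcal/mol, 0.1 kcal/mol away, inside the margin. On the same geometries the more reliable ωB97M-V/def2-TZVP gives this step a reaction energy of -31.8 kcal/mol.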